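Note to self on this step. The forecaster could see the structures, the bonds that change, the level and the medium. It could see no computed number at all: no energy, no length, no charge. The step as drawn is `[N-:4]=[N+:5]=[O:3].C[C:8](C1CCCC1)=[CH2:1]>>C[C@:8]1(C2CCCC2)[N:4]=[N:5][O:3][CH2:1]1`.

The step drawn here, read from left to right, is a 1,3-dipolar cycloaddition of nitrous oxide to an alkene.

Partner A is `[N-:4]=[N+:5]=[O:3]`, which bears O3, N4 and N5, and partner B is `[CH2:1]=[C:8](C)C1CCCC1`, which bears C1 and C8. Reading the drawing, O3 and N4 are the two ends of the three-atom chain, with N5 in the middle. C1 is the methylene end of the double bond, and C8 carries the methyl group and the cyclopentyl ring. Two bonds form, O3-C1 and N4-C8, and they close a five-membered ring of C1, C8, N4, N5 and O3. C1-C8 drops to a single bond, and O3-N5 drops to a single bond. In the product N4 is bonded to C8 and N5, while O3 bridges C1 and N5. The cyclopentyl ring stays on C8, which becomes a ring carbon with four different neighbours.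

The forecaster reasoned that partner A would be a poor dipole: a very stable molecule with low-lying frontier orbitals. It expected the two alkyl groups on C8 to help the addition a little. The forecaster inferred a barrier from these two points. It reasoned that those same groups would hold back N4-C8. The forecaster concluded that N4-C8 should be the longer forming bond at the transition state and O3-C1 somewhat shorter. The forecaster reasoned that the distortion partner A would need should keep the transition state from being early, and it judged the transition state central.

Now the calculation. The saddle point has a single imaginary frequency of 434i cm-1, and the path has a single stage. Looking at the motion over the saddle, of the stretching of the two forming bonds in the imaginary mode, O3-C1 makes up 53%.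

Geometry comes up now, oxygen side to begin with. The optimised transition state has an O3-C1 distance of 2.08 Å at the transition state, and the finished ring has an O3-C1 distance of 1.43 Å at the product end of the path. The blind forecast of 2.12 Å for O3-C1 at the transition state is 0.04 Å longer than the calculated value and counts as a hit.

On the nitrogen side the same two points give an N4-C8 distance of 2.04 Å and an N4-C8 distance of 1.49 Å at the product end of the path. The blind forecast of 2.22 Å for N4-C8 at the transition state is 0.18 Å longer than the calculated value.

How far have the bonds come? Bond orders are Wiberg bond orders in the IAO basis and charges are IAO charges, at B3LYP-D3(BJ)/def2-SVP. At the saddle point the new bonds show O3-C1 with a bond order of 0.35 at the transition state and N4-C8 with a bond order of 0.41. The bonds already present carry O3-N5 with a bond order of 1.38, C1-C8 with a bond order of 1.46 and N4-N5 with a bond order of 2.09. In terms of progress, O3-C1 stands at 37% of its change in bond order, and N4-C8 stands at 43% of its change in bond order. On average the two forming bonds stand at 40% of their change in bond order. On the look of the transition state, the blind forecast that the transition state would be central holds: the transition state is central.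

Turning to the frontier orbitals, the gap from the HOMO of partner A to the LUMO of partner B at B3LYP-D3(BJ)/def2-SVP, 9.9 eV, is larger than the gap from the HOMO of partner B to the LUMO of partner A at B3LYP-D3(BJ)/def2-SVP, 6.1 eV. Charge has moved between the partners as well: partner B has given up 0.18 e of charge at the transition state, and partner A has taken up 0.18 e of charge at the transition state.

Energies next. Unless something else is named, an energy here is an electronic energy at M06-2X/def2-TZVP on geometries from B3LYP-D3(BJ)/def2-SVP in the gas phase and a barrier is counted from the separated molecules. For the overall step the calculation has a -11.9 kcal/mol reaction energy between the separate, relaxed molecules of the two sides, in electronic energy at M06-2X/def2-TZVP//B3LYP-D3(BJ)/def2-SVP in the gas phase.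

Bending the partners comes at a price, and the bill opens with 35.2 kcal/mol of electronic energy to distort partner A into its transition-state shape at B3LYP-D3(BJ)/def2-SVP in the gas phase. The other partner needs 10.3 kcal/mol of electronic energy to distort partner B into its transition-state shape at B3LYP-D3(BJ)/def2-SVP in the gas phase. Against these two stands an electronic interaction energy of -21.7 kcal/mol between the two distorted partners at the transition state at B3LYP-D3(BJ)/def2-SVP in the gas phase. The 35.2 kcal/mol of electronic energy to distort partner A, the 10.3 kcal/mol of electronic energy to distort partner B and the electronic interaction energy of -21.7 kcal/mol between them add up to the barrier of 23.8 kcal/mol in electronic energy above the separated molecules at B3LYP-D3(BJ)/def2-SVP in the gas phase.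

On to the climb itself, where the calculation arrives at a barrier that comes to 32.2 kcal/mol above the separated molecules, in electronic energy at M06-2X/def2-TZVP//B3LYP-D3(BJ)/def2-SVP in the gas phase. The blind forecast of 27.5 kcal/mol for the barrier in electronic energy above the separated molecules at M06-2X/def2-TZVP//B3LYP-D3(BJ)/def2-SVP in the gas phase lies 4.7 kcal/mol under the calculated value.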